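The forecaster had before it only the two drawn structures, the list of bonds that change, and the conditions of the calculation; no energy, no distance and no bond order was available to it. The reactant is `[H]/N=C\[C:4]1=[CH:1][C:5](=O)[O:9]C1`, a five-membered unsaturated lactone that carries an imine group on C4. The product is `[H]/N=C\[C:4]1([CH:1]=[C:5]=O)C[O:9]1`, in which a three-membered oxirane ring stands at C4 and a ketene chain runs from C1 to C5. With the reacting atoms labelled, the step is `[H]/N=C\[C:4]1=[CH:1][C:5](=O)[O:9]C1>>[H]/N=C\[C:4]1([CH:1]=[C:5]=O)C[O:9]1`. The drawings fix what has to happen. O9 leaves the carbonyl carbon and arrives at the alkene carbon: C5-O9 breaks and C4-O9 forms. Along the carbon chain, C4-C1 drops to a single bond and C5-C1 rises to a double bond. The reacting atoms C4, C1, C5 and O9 form a ring of four atoms at the transition state.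

From these structures the forecaster reasoned that the step amounts to a shift of an oxygen atom along an allylic unit. It expected that such a shift would lack an easy pathway. O9 should, in the forecaster's view, bridge C4 and C5 at the saddle point with both contacts stretched beyond normal bonds, and the breaking contact was expected to be the longer of the two. The forecaster argued that the reactant would lose its conjugated lactone, and it thought that an oxirane and a ketene would be a poor exchange for it. The imine group on C4 was expected to offer some help at the saddle point, but the forecaster judged that this would fall short of compensating the loss. The forecaster concluded that the step should be strongly endothermic. It inferred that the transition state would therefore look like the product, and that the barrier would be high.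

The geometry comes first. In the optimised lactone the bond that must go starts from a C5-O9 distance of 1.37 Å at the reactant end of the path, and at the saddle point the calculation finds a C5-O9 distance of 2.05 Å at the transition state. On this breaking contact, the forecast of 2.05 Å for C5-O9 is exactly the calculated value and counts as a hit. The new oxirane bond has a C4-O9 distance of 1.92 Å, on its way to a C4-O9 distance of 1.43 Å at the product end of the path. The blind forecast of 1.90 Å for C4-O9 at the transition state is 0.02 Å shorter than the calculated value and counts as a hit. The saddle point carries a single imaginary frequency of 533i cm-1, and the path has a single stage.

How the motion along that mode is shared between the two oxygen contacts is the next question: of the stretching of the two forming and breaking bonds in the imaginary mode, C4-O9 makes up 50%.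

A word on definitions is needed before the electronic quantities: charges are IAO charges and bond orders are Wiberg bond orders in the IAO basis, at B3LYP-D3(BJ)/def2-SVP. For the two contacts of O9 the analysis returns a bond order of 0.44 for C4-O9 at the transition state and a bond order of 0.32 for C5-O9. In the carbon chain it returns a bond order of 1.23 for C4-C1 and a bond order of 1.42 for C5-C1. The migrating oxygen can be followed by its charge as well, with O9 with a charge of -0.34 e at the reactant end of the path and O9 with a charge of -0.48 e at the transition state. The receiving carbon is C4 with a charge of -0.01 e at the reactant end of the path and C4 with a charge of 0.16 e at the transition state.

Expressed as progress, C4-O9 has made 46% of its change in bond order, while C5-O9 has made 69% of its change in bond order. As a single figure, on average the two forming and breaking bonds stand at 57% of their change in bond order. Regarding the place of the saddle point on the path, the blind forecast that the transition state would be late does not hold: the transition state is central.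

The energies remain, and their convention has to be fixed: unless something else is named, an energy here is an electronic energy at M06-2X/def2-TZVP on geometries from B3LYP-D3(BJ)/def2-SVP in the gas phase, and a barrier is counted from the minimum at the reactant end of the path. Between lactone and oxirane ketene the computed profile has a reaction energy of 41.0 kcal/mol in electronic energy between the minima at the two ends of the path at M06-2X/def2-TZVP//B3LYP-D3(BJ)/def2-SVP in the gas phase. The climb to the four-membered saddle point is a barrier in electronic energy above the minimum at the reactant end of the path at M06-2X/def2-TZVP//B3LYP-D3(BJ)/def2-SVP in the gas phase that comes to 79.9 kcal/mol. For this quantity, the blind forecast of 58.0 kcal/mol for the barrier in electronic energy above the minimum at the reactant end of the path at M06-2X/def2-TZVP//B3LYP-D3(BJ)/def2-SVP in the gas phase lies 21.9 kcal/mol under the calculated value.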